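`N#Cc1cccc([C:3]#[N+:1][O-:2])c1.CO[C:8]#[C:5]C`

The ring in which the bonds change holds five reacting atoms at the saddle point, C3, N1, O2, C8 and C5, in the reaction `N#Cc1cccc([C:3]#[N+:1][O-:2])c1.CO[C:8]#[C:5]C>>CO[c:8]1[o:2][n:1][c:3](-c2cccc(C#N)c2)[c:5]1C`.

The step drawn here, read from left to right, is a 1,3-dipolar cycloaddition of a nitrile oxide to an alkyne.

In `N#Cc1cccc([C:3]#[N+:1][O-:2])c1`, C3 is triple-bonded to N1, N1 carries a formal positive charge and O2 a formal negative one, and C3 also bears a benzene ring with a cyano group in the meta position. In `C[C:5]#[C:8]OC`, C8 and C5 share the triple bond; C8 bears the methoxy group and C5 the methyl group. Two bonds form: C3-C5 joins the carbon of one molecule to the methyl-bearing carbon of the other, and O2-C8 joins the oxygen to the methoxy-bearing carbon. The product `CO[c:8]1[o:2][n:1][c:3](-c2cccc(C#N)c2)[c:5]1C` has a five-membered ring, running from O2 through N1, C3 and C5 to C8 and back to O2.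

The saddle point and the minima on both sides were optimised at B3LYP-D3(BJ)/def2-SVP, and each other level is a single point on those geometries. How high is the barrier at the geometry's own level? How far does the number differ at each of the others? From here on energies are needed, and what follows is electronic energy at B3LYP-D3(BJ)/def2-SVP in the gas phase, with each barrier counted from the separated molecules, wherever nothing else is named.

Take the shifts first. The first single point changes the basis set and keeps the functional of the geometry's own level: with B3LYP-D3(BJ)/def2-SVP as the reference, B3LYP-D3(BJ)/6-31G(d)//B3LYP-D3(BJ)/def2-SVP gives a barrier, counted from the separated molecules, that is 2.0 kcal/mol lower, in electronic energy in the gas phase. The second puts another functional on that same basis set: with B3LYP-D3(BJ)/def2-SVP as the reference, M06-2X/6-31G(d)//B3LYP-D3(BJ)/def2-SVP gives a barrier, counted from the separated molecules, that is 4.2 kcal/mol higher, in electronic energy in the gas phase. The third returns to the basis set of the optimisation with a third functional: with B3LYP-D3(BJ)/def2-SVP as the reference, ωB97X-D/def2-SVP//B3LYP-D3(BJ)/def2-SVP gives a barrier, counted from the separated molecules, that is 4.1 kcal/mol higher, in electronic energy in the gas phase.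

Now the barriers themselves, in the same order. For the step from the two separate molecules to the saddle point, the calculation starts from a 10.4 kcal/mol barrier at B3LYP-D3(BJ)/def2-SVP in the gas phase, in electronic energy, above the separated molecules. The first single point gives an 8.4 kcal/mol barrier at B3LYP-D3(BJ)/6-31G(d)//B3LYP-D3(BJ)/def2-SVP in the gas phase, in electronic energy, above the separated molecules. Next comes a 14.6 kcal/mol barrier at M06-2X/6-31G(d)//B3LYP-D3(BJ)/def2-SVP in the gas phase, in electronic energy, above the separated molecules. The series closes with a 14.5 kcal/mol barrier at ωB97X-D/def2-SVP//B3LYP-D3(BJ)/def2-SVP in the gas phase, in electronic energy, above the separated molecules.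

What energy separates the two reactants from the product with its five-membered ring? The optimisation level itself yields a -89.8 kcal/mol reaction energy at B3LYP-D3(BJ)/def2-SVP in the gas phase, in electronic energy, between the separate, relaxed molecules of the two sides. The first single point gives a -93.7 kcal/mol reaction energy at B3LYP-D3(BJ)/6-31G(d)//B3LYP-D3(BJ)/def2-SVP in the gas phase, in electronic energy, between the separate, relaxed molecules of the two sides. Next comes a -97.6 kcal/mol reaction energy at M06-2X/6-31G(d)//B3LYP-D3(BJ)/def2-SVP in the gas phase, in electronic energy, between the separate, relaxed molecules of the two sides. The series closes with a -96.5 kcal/mol reaction energy at ωB97X-D/def2-SVP//B3LYP-D3(BJ)/def2-SVP in the gas phase, in electronic energy, between the separate, relaxed molecules of the two sides.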